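`Cl[C:5]([CH:6]=[CH2:9])=[CH2:3].O=C/[CH:8]=[CH:1]/Cl`

Two new bonds have to be made, C9-C1 and C3-C8, and none of the bonds drawn in the starting materials breaks. In the same step C5-C3 drops to a single bond, C9-C6 drops to a single bond, C1-C8 drops to a single bond, and C6-C5 rises to a double bond. The whole change is `Cl[C:5]([CH:6]=[CH2:9])=[CH2:3].O=C/[CH:8]=[CH:1]/Cl>>O=C[C@@H:8]1[CH2:3][C:5](Cl)=[CH:6][CH2:9][C@H:1]1Cl`. The four-carbon partner is the chlorinated diene `C=CC(=C)Cl`, labelled `Cl[C:5]([CH:6]=[CH2:9])=[CH2:3]`. Its carbon chain runs C3, C5, C6, C9. C3 and C9 are its two methylene ends, and these are the diene carbons that receive the new bonds. C5 is an inner carbon; it bears the chlorine atom and stands next to the reacting end C3. C6, the other inner carbon, bears one hydrogen atom and stands next to C9. The two-carbon partner is `O=C/C=C/Cl`, labelled `O=C/[CH:8]=[CH:1]/Cl`, an unsaturated aldehyde whose alkene carbons are C8 and C1, drawn trans. C8 bears the aldehyde group and C1 bears a chlorine atom, each directly on a reacting atom. At the transition state the reacting atoms form a ring of six atoms, and the arrangement is endo, with the aldehyde's carbonyl group s-cis to the reacting C1-C8 double bond. The product is `O=C[C@@H]1CC(Cl)=CC[C@H]1Cl`, labelled `O=C[C@@H:8]1[CH2:3][C:5](Cl)=[CH:6][CH2:9][C@H:1]1Cl`. It is a cyclohexene, and its ring of six carbons runs C8, C3, C5, C6, C9, C1. The chlorine atom of the diene stays on C5, which is now an alkene carbon of the ring. C3 and C9 are now ring methylene groups, and C3 stands between C8 and C5. The aldehyde group stays on C8 and the second chlorine atom stays on C1. These two neighbouring ring carbons each keep one hydrogen atom and are the two stereocentres drawn in the product. As drawn, this reaction is a Diels-Alder reaction; a card of that class is counted over 49 such reactions that we have computed ourselves, each with a path that joins its two ends; all of them are computed here along the path that puts the dienophile's carbonyl, cyano or nitro group endo (under the diene, towards its two inner carbons) and places the carbon that bears it 1,3 to the diene's substituted carbon on the new ring, and pair a 2-substituted open-chain diene with an (E)-1,2-disubstituted alkene. Energies are electronic energies at ωB97M-V/def2-TZVP//B3LYP-D3(BJ)/def2-SVP in the gas phase; a barrier counts from the separated molecules. On the card the middle eight tenths of the barriers run from 15.5 kcal/mol to 25.4 kcal/mol, around a median of 19.3 kcal/mol. As an estimate for a member left out, the median of the others has a mean absolute error of 3.1 kcal/mol; for 37% of the members it lies within two kcal/mol. Made without this reaction, the estimate is 19.3 kcal/mol. The calculation gives a barrier of 18.2 kcal/mol. Against the card's middle eight tenths this barrier lies inside the span. The estimate came out 1.1 kcal/mol too high, a miss smaller than the card's mean error of 3.1 kcal/mol. At the saddle point, for C9-C1 the card's middle eight tenths run from 2.07 Å to 2.22 Å, the card's estimate is 2.15 Å, the calculated length 2.11 Å; for C3-C8 the card's middle eight tenths run from 2.24 Å to 2.47 Å, the card's estimate is 2.32 Å, the calculated length 2.43 Å. By how far its bonds have changed, this is an early transition state.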